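Of the two ring bonds that have to break in this step, does one go before the other? The step as drawn is `C[C:9]1(C)[CH2:4][N:2](c2ccoc2)[C:8]1=O>>C[C:9](C)=[CH2:4].O=[C:8]=[N:2]c1ccoc1`. The step drawn here, read from left to right, is a [2+2] cycloreversion of a beta-lactam to an alkene and an isocyanate.

Start with the reactant. It holds a four-membered ring. The ring runs through N2, C8, C9 and C4 and closes back on N2. C8 is the carbonyl carbon, C9 bears two methyl groups, C4 is a methylene, and N2 bears a furan ring through one of that ring's carbons. The drawing demands two breaks, C9-C8 and C4-N2, and these two bonds lie opposite each other in the ring. C9-C4 rises to a double bond in the alkene, and N2-C8 rises to a double bond in the isocyanate. The furan ring leaves with N2, and the two methyl groups leave with C9.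

That leaves several open questions. Is there an intermediate between the two breaks? How long are the two bonds at the saddle point, and how far has each come? Does N2 take up charge on the way? How high is the climb, and where does the step end?

As to the course of the step, the path runs in one stage. The two bonds start from a C9-C8 distance of 1.55 Å at the reactant end of the path and a C4-N2 distance of 1.46 Å. The optimised saddle point has 1.71 Å for C9-C8 and 2.37 Å for C4-N2 at the transition state.

By bond order is meant the Wiberg bond order in the IAO basis, by charge the IAO charge, at B3LYP-D3(BJ)/def2-SVP. In these terms, the bond order of C4-N2 at the transition state, 0.23, is smaller than that of C9-C8, 0.63. C9-C8 has covered 30% of the way to its product bond order at the transition state, and C4-N2 has covered 77% of the way to its product bond order. The two remaining ring bonds carry a bond order of 1.22 for C9-C4 and a bond order of 1.33 for N2-C8. The two breaking bonds have made 53% of their change in bond order on average, and the saddle point is central. As for the sequence, along the path C4-N2 changes before C9-C8.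

Now the charge on the nitrogen. The calculation has -0.16 e on N2 at the reactant end of the path and -0.37 e on N2 at the transition state. Its neighbour in the ring carries 0.42 e on C8 at the reactant end of the path and 0.41 e on C8 at the transition state.

The energy comes next. Energies are given in electronic energy at ωB97M-V/def2-TZVP//B3LYP-D3(BJ)/def2-SVP in the gas phase and a barrier is counted from the minimum at the reactant end of the path, unless something else is named. The climb to this saddle point comes to a 56.2 kcal/mol barrier above the minimum at the reactant end of the path, in electronic energy at ωB97M-V/def2-TZVP//B3LYP-D3(BJ)/def2-SVP in the gas phase. The step closes with a 14.9 kcal/mol reaction energy between the minima at the two ends of the path, in electronic energy at ωB97M-V/def2-TZVP//B3LYP-D3(BJ)/def2-SVP in the gas phase.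

A continuum around the molecule is the remaining thing to ask about. Going from the gas phase to the SMD (solvation model based on density) continuum model of acetonitrile at B3LYP-D3(BJ)/def2-SVP, in electronic energy, moves the barrier, counted from the reactant at its lowest located minimum, by 0.3 kcal/mol: the two values count as about the same.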